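Question: for the ring closure `CC(=O)[N-:6][N+:1](C)=[CH2:2].C[C:3]#[C:5]Br>>CC(=O)[N:6]1[N:1](C)[CH2:2][C:5](Br)=[C:3]1C`, how does the computed barrier differ among four levels of theory when the structures are kept as one of them gave them?

Answer. Start from the structures as drawn. In `CC(=O)[N-:6][N+:1](C)=[CH2:2]`, N1 carries a formal positive charge, a methyl group and the methylene end C2, to which it is joined by a double bond. Its neighbour N6 carries the formal negative charge and an acetyl group. In `C[C:3]#[C:5]Br`, the triple bond joins C3, which bears a methyl group, to C5, which bears the bromine atom. The product `CC(=O)[N:6]1[N:1](C)[CH2:2][C:5](Br)=[C:3]1C` is a five-membered ring made of N6, N1, C2, C5 and C3. To reach it, C2-C5 forms and N6-C3 forms. C2-N1 drops to a single bond, and the triple bond of the alkyne is drawn as a double bond in the ring. The carbon with the bromine thus ends next to the methylene group, and the carbon with the methyl group ends next to the nitrogen that bears the acetyl group.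

The saddle point and the minima on both sides were optimised at B3LYP-D3(BJ)/def2-SVP in the gas phase; each of the other three levels is a single point on those structures. Two things are open. What does each change of level do to the barrier, and how high is the barrier at each level?

On the convention: what follows is electronic energy at B3LYP-D3(BJ)/def2-SVP in the gas phase wherever nothing else is named, with each barrier counted from the separated molecules.

The shifts are taken with the geometry's own level as the starting point. Keeping to the name of that level and changing what follows the slash, going from B3LYP-D3(BJ)/def2-SVP to B3LYP-D3(BJ)/6-31G(d)//B3LYP-D3(BJ)/def2-SVP, in electronic energy in the gas phase, lowers the barrier, counted from the separated molecules, by 1.3 kcal/mol. For the next level, going from B3LYP-D3(BJ)/def2-SVP to M06-2X/def2-TZVP//B3LYP-D3(BJ)/def2-SVP, in electronic energy in the gas phase, raises the barrier, counted from the separated molecules, by 6.0 kcal/mol. For the remaining level, going from B3LYP-D3(BJ)/def2-SVP to ωB97X-D/def2-TZVP//B3LYP-D3(BJ)/def2-SVP, in electronic energy in the gas phase, raises the barrier, counted from the separated molecules, by 6.4 kcal/mol.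

Now the barriers themselves, in the same order of levels. The geometry's own level yields a barrier of 6.6 kcal/mol in electronic energy above the separated molecules at B3LYP-D3(BJ)/def2-SVP in the gas phase. The first single point leads to a barrier of 5.3 kcal/mol in electronic energy above the separated molecules at B3LYP-D3(BJ)/6-31G(d)//B3LYP-D3(BJ)/def2-SVP in the gas phase. The next one has a barrier of 12.6 kcal/mol in electronic energy above the separated molecules at M06-2X/def2-TZVP//B3LYP-D3(BJ)/def2-SVP in the gas phase. The remaining single point comes out with a barrier of 12.9 kcal/mol in electronic energy above the separated molecules at ωB97X-D/def2-TZVP//B3LYP-D3(BJ)/def2-SVP in the gas phase.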